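`[H]/[N:7]=[NH+:10]/[CH-:1]N.[OH2:13]>>N[CH2:1][NH:10][NH:7][OH:13]` is the first reaction, and `C[NH:2][CH:12]=O.N/[CH:6]=[CH:8]\O>>C[NH:2][CH:8](O)[CH:6](N)[CH:12]=O` is the second. Of water adding across the charged chain with its two linked nitrogens and the amide opening across the amino-hydroxy alkene, which barrier stands above the other in electronic energy, and how close do the two stand in free energy?

I take the first reaction and walk along its chain. The charged partner is `[H]/[N:7]=[NH+:10]/[CH-:1]N`. I read it from the open end. N7 carries a hydrogen and a double bond to N10. N10 carries a hydrogen and the formal plus charge. C1 is bonded to N10. It carries a hydrogen and the formal minus charge, and it bears an amino group. I count four heavy atoms, three of them nitrogen. The other partner is water, `[OH2:13]`. Its oxygen is O13, and H13 is the hydrogen that matters.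

Now the bonds. O13-H13 breaks. C1-H13 forms. N7-O13 forms. I count two bonds that form and one that breaks. Water is split: H13 goes to C1, and O13 goes to N7 with its remaining hydrogen. The two fragments land on the two ends of the chain.

I check the product, `N[CH2:1][NH:10][NH:7][OH:13]`. C1 is now a methylene carbon, bonded to the amino group and to N10. N10 keeps its hydrogen. N7 keeps its hydrogen and now bears a hydroxyl group through O13. The link between the two chain nitrogens is drawn double on the left and single on the right. Both formal charges are gone, and the product is drawn neutral. New at the end are a hydroxyl group on nitrogen and a second hydrogen on carbon. I settle on that reading and move on.

The second reaction has a different cast. The amide partner is `C[NH:2][CH:12]=O`. N2 bears a methyl group and a hydrogen. C12 is the formyl carbon, with a double bond to its oxygen and a bond to N2. The alkene partner is `N/[CH:6]=[CH:8]\O`. C6 carries an amino group and C8 carries a hydroxyl group. Each of the two also carries a hydrogen, and a double bond joins them.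

Now the bonds here. N2-C12 breaks. C12-C6 forms. N2-C8 forms. C8-C6 drops to a single bond. The amide is opened, and its two halves land on the two alkene carbons: N2 on C8, the formyl carbon C12 on C6. At the transition state the reacting atoms form a ring of four atoms.

I check this product too, `C[NH:2][CH:8](O)[CH:6](N)[CH:12]=O`. The chain runs from N2 through C8 and C6 to C12. C8 holds the hydroxyl group and N2. C6 holds the amino group and C12. C12 keeps its double bond to oxygen and is now an aldehyde carbon. N2 keeps its methyl group and is now an amine nitrogen. The amide group and the alkene are both gone.

I lay the two drawings side by side. In each reaction two bonds form and one breaks. In each, one bond of one partner opens and its two ends land on two atoms of the other partner. The receiving atoms are placed differently. In the charged chain, N10 lies between C1 and N7. In the alkene, C6 and C8 are directly bonded. Formal charges appear on the left of the first reaction, and the second reaction is drawn with none. Hydrogen is what I check next, and here one or more of the bonds that form or break in the first reaction end at a hydrogen atom, in the second reaction none does; both start from two molecules and end as one; the two are paired because their electronic barriers lie within 5.0 kcal/mol, their heavy atoms within three, they share no molecule and are not of one class.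

All barriers here stand at ωB97M-V/def2-TZVP on geometries from B3LYP-D3(BJ)/def2-SVP in the gas phase; each barrier is counted from the separated molecules. Temperature 298.15 K; zero-point and thermal terms from a frequency calculation at B3LYP-D3(BJ)/def2-SVP.

For the first reaction, in kcal/mol: 49.8 in electronic energy, 50.1 with zero-point energy, 48.6 as an enthalpy, 59.6 as a free energy (harmonic, 1 atm), 57.7 as a free energy (low modes after Grimme, 1 M).

From electronic energy to free energy, the second reaction's barrier in kcal/mol reads 45.3 (electronic energy), 46.9 (zero-point energy added), 45.6 (enthalpy), 60.1 (free energy, harmonic, 1 atm), 58.2 (free energy, low modes after Grimme, 1 M).

At 298.15 K a move of the standard state from 1 atm to 1 M takes 1.9 kcal/mol (RT ln 24.46) off both free-energy barriers: two molecules become one saddle point in each reaction. What is left of the last step once the standard state is set aside, 0.0 in the first reaction and 0.0 kcal/mol in the second, is the low modes' treatment after Grimme.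

In electronic energy the first reaction's barrier is the higher by 4.5 kcal/mol; in free energy (low modes after Grimme, 1 M) the two lie within 1.0 kcal/mol of each other: the gap has closed to within that mark. Zero-point energy gives -1.3, the step to enthalpy -0.2, the step to free energy -3.5 and the last step 0.0 kcal/mol to the first reaction's barrier less the second's: in sum -5.0 kcal/mol, from +4.5 kcal/mol in electronic energy to -0.5 kcal/mol in free energy (low modes after Grimme, 1 M); a plus raises the first reaction's barrier against the second's. No other step moves the gap as far as the step to free energy does; among pairs of this kind (a hydrogen at the changing bonds in one reaction alone; both from two molecules to one) chosen as this one is, computed alike, in which one step leads at all, it is that step in 42 of every 100. Going from enthalpy to free energy (harmonic, 1 atm) moves the second reaction's barrier by +14.5 and the first reaction's by +11.0 kcal/mol: the second reaction's step is the higher by 3.5 kcal/mol. The first reaction: translation +10.1, rotation +2.5, vibrations -1.6 kcal/mol: together the step of +11.0 kcal/mol from enthalpy to free energy (harmonic, 1 atm). Of the second reaction's step of +14.5 kcal/mol from enthalpy to free energy (harmonic, 1 atm), translation gives +10.8, rotation +5.8, the vibrations -2.1 kcal/mol. The gap between the two steps comes from the motion of whole molecules (translation and rotation), 4.0 kcal/mol; 0.5 kcal/mol of it is taken back by the vibrations; in 82 of 100 pairs of this kind in which this step leads the larger of the two differences comes from the motion of whole molecules. In this pair, as in 67 of 100 of its kind, the lower zero-point step is that of the reaction with a hydrogen among the atoms whose bonds form or break; here every pair of the kind is counted, whichever step leads, and only the two zero-point steps are compared.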